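Notes to self on this step: `[N-:4]=[N+:6]=[O:7].C[C:9]#[C:5]c1cccc(C#N)c1>>C[c:9]1[n:4][n:6][o:7][c:5]1-c1cccc(C#N)c1`. On the alkyne, C9 carries a methyl group and C5 carries the aryl ring, and that ring has a cyano group at its meta position. C5 and C9 are joined by the triple bond. The other molecule is three atoms in a row with nothing else attached: N4 is the end with the formal negative charge, N6 is the middle atom with the formal positive charge, and O7 is the other end.

The step drawn here, read from left to right, is a 1,3-dipolar cycloaddition of nitrous oxide to an alkyne.

Partner A is `[N-:4]=[N+:6]=[O:7]`, which bears N4, N6 and O7, and partner B is `C[C:9]#[C:5]c1cccc(C#N)c1`, which bears C5 and C9. Two bonds form: O7-C5 and N4-C9. The O7-N6 bond drops to a single bond, and the C5-C9 triple bond drops to a double bond. The drawn product has a ring of five atoms, C9, N4, N6, O7 and C5, with the methyl group still on C9 and the aryl ring still on C5.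

The forecaster judged nitrous oxide a sluggish dipole. Bending the linear molecule toward the ring should cost a lot. An internal alkyne should be stiff too, and it would have to bend both substituents out of line. The forecaster concluded that the barrier would have to pay for both bendings plus the free-energy penalty for bringing two separate molecules together.

The forecaster reasoned that N4 was the nucleophilic end and the better donor, which is probably mistaken, since in nitrous oxide that role usually falls to the oxygen. It reasoned that C9 would be the more electrophilic alkyne carbon because the aryl ring with its cyano group would drain density from C5. On that view of the dipole, the oxygen end was thought to be a poor partner, and its bond to C5 should close with a lag. The forecaster expected N4-C9 to be further along than O7-C5 at the transition state, with O7-C5 the longer of the two.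

Now the transition state. How long are the two new bonds there? The optimised structure has O7-C5 at 2.19 Å and N4-C9 at 2.01 Å at the transition state. For the oxygen-carbon distance, the forecast of 2.27 Å for O7-C5 turned out 0.08 Å too long, which counts as a hit. The forecast of 2.00 Å for N4-C9 turned out 0.01 Å too short, which counts as a hit.

How far has each bond come? Bond orders are Wiberg bond orders in the IAO basis and charges are IAO charges, at B3LYP-D3(BJ)/def2-SVP. The bond order of O7-C5 at the transition state, 0.26, is smaller than that of N4-C9, 0.38. As for the relative progress of the two new bonds, the blind forecast that N4-C9 would be further along than O7-C5 at the transition state has the numbers leaning in its favour: they put N4-C9 ahead, though not by enough on every measure for a firm call. The two forming bonds have made 26% of their change in bond order on average at the transition state, and the saddle point is early. Along the path the bonds change in one stage.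

Which partner gives electrons? Partner B has given up 0.11 e of charge at the transition state, and partner A has taken up 0.11 e of charge at the transition state. On the orbital side, the gap from the HOMO of partner B to the LUMO of partner A at B3LYP-D3(BJ)/def2-SVP, 6.3 eV, is smaller than the gap from the HOMO of partner A to the LUMO of partner B at B3LYP-D3(BJ)/def2-SVP, 7.6 eV.

How high is the barrier? The setting, unless another is named: free energy (harmonic, 1 atm), ωB97M-V/def2-TZVP//B3LYP-D3(BJ)/def2-SVP, the gas phase, with a barrier measured from the separated molecules. The climb comes out as a 42.2 kcal/mol barrier at ωB97M-V/def2-TZVP//B3LYP-D3(BJ)/def2-SVP in the gas phase, in free energy (harmonic, 1 atm), above the separated molecules. The blind forecast of 41.0 kcal/mol for the barrier in free energy (harmonic, 1 atm) above the separated molecules at ωB97M-V/def2-TZVP//B3LYP-D3(BJ)/def2-SVP in the gas phase turned out 1.2 kcal/mol too low, which counts as a hit.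

What does it cost to bend each partner into shape? The electronic distortion energy of partner A at B3LYP-D3(BJ)/def2-SVP in the gas phase, 30.0 kcal/mol, is larger than that of partner B, 11.9 kcal/mol. The 30.0 kcal/mol of electronic energy to distort partner A, the 11.9 kcal/mol of electronic energy to distort partner B and the electronic interaction energy of -17.0 kcal/mol between them add up to the barrier of 24.9 kcal/mol in electronic energy above the separated molecules at B3LYP-D3(BJ)/def2-SVP in the gas phase.

Where does the step end? The calculation closes it with a reaction energy of -28.0 kcal/mol at ωB97M-V/def2-TZVP//B3LYP-D3(BJ)/def2-SVP in the gas phase, in free energy (harmonic, 1 atm), between the separate, relaxed molecules of the two sides.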